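All four paths share one pair of starting molecules, the dipole `CC/[CH:5]=[N+:1](/C)[O-:7]` and the alkene `C[C:6](C)=[CH:4][N+](=O)[O-]`, and one kind of event: the two join into a five-membered ring. Labels to keep straight: in the dipole, C5 is the carbon end and carries the ethyl group, N1 is the middle atom and carries a methyl group, and O7 is the oxygen end. In the alkene, C4 carries the nitro group and a hydrogen, while C6 carries two methyl groups. Every path makes one new bond from C5 and one from O7. In every path C5-N1 drops to a single bond and C4-C6 drops to a single bond.

The fork is which alkene carbon goes to which dipole end. One orientation is drawn as `CC/[CH:5]=[N+:1](/C)[O-:7].C[C:6](C)=[CH:4][N+](=O)[O-]>>CC[C@@H:5]1[N:1](C)[O:7][C@H:4]([N+](=O)[O-])[C:6]1(C)C`: here C5-C6 forms and O7-C4 forms, and the nitro-bearing carbon lands on oxygen. The other is drawn as `CC/[CH:5]=[N+:1](/C)[O-:7].C[C:6](C)=[CH:4][N+](=O)[O-]>>CC[C@H:5]1[N:1](C)[O:7][C:6](C)(C)[C@H:4]1[N+](=O)[O-]`: here C5-C4 forms and O7-C6 forms, and the nitro-bearing carbon lands on carbon, namely C5. Each orientation then comes in two forms with the same bonds and different names, exo and endo, with the nitro group as the reference group on the alkene. That makes four products: exo at oxygen `CC[C@@H]1N(C)O[C@H]([N+](=O)[O-])C1(C)C`, endo at oxygen `CC[C@@H]1N(C)O[C@@H]([N+](=O)[O-])C1(C)C`, exo at carbon `CC[C@@H]1[C@H]([N+](=O)[O-])C(C)(C)ON1C` and endo at carbon `CC[C@H]1[C@H]([N+](=O)[O-])C(C)(C)ON1C`.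

Open questions for these notes: how far has each new bond come at each transition state? How high is each barrier? Which matters for the barrier, the orientation or the name? And what goes along with the barrier at the two dipole ends?

Now the transition states. Bond orders are Wiberg bond orders in the IAO basis and charges are IAO charges, at B3LYP-D3(BJ)/def2-SVP. Where do they lie along the path? The transition state is central in all four paths. How far have the new bonds come on the exo path at oxygen? C5-C6 has made 51% of its change in bond order at the transition state of the exo nitro-bearing carbon at oxygen path, and O7-C4 has made 33% of its change in bond order. Put as a comparison, at the transition state of the exo nitro-bearing carbon at oxygen path, C5-C6 is further along than O7-C4. The endo path at oxygen makes the same two bonds: C5-C6 has made 51% of its change in bond order at the transition state of the endo nitro-bearing carbon at oxygen path, and O7-C4 has made 34% of its change in bond order. Its comparison reads the same way round: at the transition state of the endo nitro-bearing carbon at oxygen path, O7-C4 is less advanced than C5-C6.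

Over to the carbon orientation, with C5-C4 and O7-C6 as the new bonds. For exo, C5-C4 has made 35% of its change in bond order at the transition state of the exo nitro-bearing carbon at carbon path, and O7-C6 has made 47% of its change in bond order. For endo, C5-C4 has made 36% of its change in bond order at the transition state of the endo nitro-bearing carbon at carbon path, and O7-C6 has made 47% of its change in bond order.

Now the barriers. The setting, unless another is named: electronic energy, ωB97M-V/def2-TZVP//B3LYP-D3(BJ)/def2-SVP, the gas phase, with a barrier measured from the separated molecules. The four paths stand in rising order of the barrier in electronic energy above the separated molecules at ωB97M-V/def2-TZVP//B3LYP-D3(BJ)/def2-SVP in the gas phase: the endo nitro-bearing carbon at carbon path, 8.2 kcal/mol; the exo nitro-bearing carbon at carbon path, 10.1 kcal/mol; the endo nitro-bearing carbon at oxygen path, 17.9 kcal/mol, and the exo nitro-bearing carbon at oxygen path, 18.2 kcal/mol, about the same. Within the carbon orientation, the barrier in electronic energy above the separated molecules at ωB97M-V/def2-TZVP//B3LYP-D3(BJ)/def2-SVP in the gas phase of the endo nitro-bearing carbon at carbon path lies 1.9 kcal/mol below that of the exo nitro-bearing carbon at carbon path, and the endo nitro-bearing carbon at carbon path is favoured over the exo nitro-bearing carbon at carbon path, of the paths computed. Across the two orientations, the barrier in electronic energy above the separated molecules at ωB97M-V/def2-TZVP//B3LYP-D3(BJ)/def2-SVP in the gas phase of the endo nitro-bearing carbon at oxygen path lies 9.7 kcal/mol above that of the endo nitro-bearing carbon at carbon path. The series as a whole shows a range of 10.0 kcal/mol between the lowest and the highest value of the barrier in electronic energy above the separated molecules at ωB97M-V/def2-TZVP//B3LYP-D3(BJ)/def2-SVP in the gas phase in the series.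

On to the products, all four made from the same two molecules: they stand in rising order of the reaction energy in electronic energy between the separate, relaxed molecules of the two sides at ωB97M-V/def2-TZVP//B3LYP-D3(BJ)/def2-SVP in the gas phase: the endo nitro-bearing carbon at oxygen path, -34.5 kcal/mol, and the exo nitro-bearing carbon at carbon path, -33.8 kcal/mol, and the endo nitro-bearing carbon at carbon path, -33.6 kcal/mol, about the same; the exo nitro-bearing carbon at oxygen path, -30.9 kcal/mol.

Then the two dipole ends at the transition state, path against path. For the carbon end, the paths stand in rising order of the charge on C5 at the transition state: the endo nitro-bearing carbon at oxygen path, -0.03 e, and the exo nitro-bearing carbon at oxygen path, -0.03 e, about the same; the endo nitro-bearing carbon at carbon path, 0.00 e, and the exo nitro-bearing carbon at carbon path, 0.01 e, about the same. Does the charge on C5 go along with the barrier?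

Among the four paths, in every pair that differs in both, the lower barrier in electronic energy above the separated molecules at ωB97M-V/def2-TZVP//B3LYP-D3(BJ)/def2-SVP in the gas phase goes with the more positive charge on C5 at the transition state; in one further pair the barrier differs though that charge does not.

Now the oxygen end, with the paths standing in rising order of the charge on O7 at the transition state: the endo nitro-bearing carbon at carbon path, -0.42 e, and the exo nitro-bearing carbon at carbon path, -0.42 e, about the same; the exo nitro-bearing carbon at oxygen path, -0.39 e, and the endo nitro-bearing carbon at oxygen path, -0.38 e, about the same. Does the charge on O7 go along with the barrier?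

Among the four paths, in every pair that differs in both, the lower barrier in electronic energy above the separated molecules at ωB97M-V/def2-TZVP//B3LYP-D3(BJ)/def2-SVP in the gas phase goes with the more negative charge on O7 at the transition state; in one further pair the barrier differs though that charge does not.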